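`O=[N+]([O-])c1cccc([C@H:5]2[CH:8]=[CH:4][CH2:1][S@@:9](=O)[O:7]2)c1>>O=[N+]([O-])c1cccc(/[CH:5]=[CH:8]/[CH:4]=[CH2:1])c1.O=[S:9]=[O:7]`

`COc1cccc([C@@H:5]2[CH:8]=[CH:4][CH2:1][S@:9](=O)[O:7]2)c1>>COc1cccc(/[CH:5]=[CH:8]/[CH:4]=[CH2:1])c1.O=[S:9]=[O:7]`

Each of the two reactions drawn here, read from left to right, is a retro-hetero-Diels-Alder loss of sulfur dioxide from a sultine to a diene.

One change separates the two structures: the aryl group on C5 is 3-nitrophenyl in the 3-nitrophenyl member and 3-methoxyphenyl in the 3-methoxyphenyl member. Within that aryl group the difference is the substituent meta to the ring carbon bonded to C5, a nitro group in one member and a methoxy group in the other. The aryl group stands directly on C5, an atom with a bond that breaks; the nitro or methoxy group itself stands off the reacting atoms, on the benzene ring.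

The rest of the drawing is alike in both members, except that the sultine rings are drawn as mirror images at C5 and S9; the hand is arbitrary, as either enantiomer of each member reacts in the same way. Each reactant holds a six-membered ring running C5, C8, C4, C1, S9, O7 and back to C5. C5 carries the aryl group and one hydrogen, C8 and C4 share the ring's double bond, C1 is a methylene, and S9 carries one further oxygen by a double bond.

Two bonds break in both reactions: C1-S9 and C5-O7. C4-C8 drops to a single bond, and C1-C4 and C8-C5 each rise to a double bond. O7-S9 rises to a double bond as well. Each reaction gives two products: an aryl-substituted butadiene, with the aryl group on C5 and C1 as its methylene end, drawn trans across C8-C5; and sulfur dioxide, made of S9, O7 and the other oxygen.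

Both levels use one set of geometries, optimised at B3LYP-D3(BJ)/def2-SVP; the two barriers have the same kind of zero: the reactant at its lowest located minimum; two barriers that lie 1.0 kcal/mol or less apart count as too close to call; the barriers are given in electronic energy, in the gas phase.

At B3LYP/def2-SVP the calculation gives 17.2 kcal/mol for the 3-nitrophenyl member and 16.0 kcal/mol for the 3-methoxyphenyl member, a gap of 1.2 kcal/mol with the 3-methoxyphenyl member as the lower.

At B3LYP-D3(BJ)/def2-SVP one finds a barrier of 17.2 kcal/mol for the 3-nitrophenyl member and of 16.1 kcal/mol for the 3-methoxyphenyl member; the 3-methoxyphenyl member's is the lower by 1.1 kcal/mol.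

The change from B3LYP/def2-SVP to B3LYP-D3(BJ)/def2-SVP moves the 3-nitrophenyl member's barrier by 0.0 kcal/mol and the 3-methoxyphenyl member's by +0.1 kcal/mol: the gap (the 3-methoxyphenyl member's barrier less the 3-nitrophenyl member's) goes from -1.2 kcal/mol to -1.1 kcal/mol and so moves by 0.1 kcal/mol.

Across 240 counted pairs of 221 reactions in this class, the same change of level moves a barrier by 0.4 kcal/mol in the median and a pair's gap by 0.2 kcal/mol, sizes without sign; eight of ten gaps move by 0.6 kcal/mol or less; among the 113 pairs with a called gap at B3LYP/def2-SVP the order is the same at B3LYP-D3(BJ)/def2-SVP for 105, the other way round for none and too close to call for 8; the count takes in this pair too.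

As for a further pair of this class, what the gap is at B3LYP/def2-SVP serves as the estimate at B3LYP-D3(BJ)/def2-SVP, and eight of ten stay within 0.6 kcal/mol of that; a single barrier is another matter: its median move, 0.4 kcal/mol, is at least twice the gap's, 0.2 kcal/mol; the 0.6 kcal/mol comes from the spread of the gaps' moves and says nothing of the error of either level.

Here the gap moves by 0.1 kcal/mol, which is within the allowance of 0.6 kcal/mol; the 3-methoxyphenyl member has the lower barrier at B3LYP/def2-SVP and at B3LYP-D3(BJ)/def2-SVP alike: the order holds.

How often such an estimate holds was counted on some computed cases of the class; for further cases it may hold less often.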